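`Clc1ccccc1[C:8]1=[CH:7][CH2:5]O[CH2:9]1>>Clc1ccccc1-[c:8]1[cH:7][cH:5]o[cH:9]1.[H][H]`

`Cl[C:8]1=[CH:7][CH2:5]O[CH2:9]1>>Cl[c:8]1[cH:7][cH:5]o[cH:9]1.[H][H]`

As drawn, from left to right, either reaction is a loss of dihydrogen from a five-membered ring (a 1,4-elimination across the ring).

The ring and its labels stay the same in the 2-chlorophenyl member and the chloro member. Each reactant is a dihydrofuran, a ring built from one oxygen atom and the carbons C5, C7, C8 and C9, with a double bond between C7 and C8. The oxygen atom links the two methylene carbons C5 and C9. In both members the bonds H5-C5 and C9-H9 break and the bond H5-H9 forms, joining one hydrogen from each methylene carbon. Inside the ring, C7-C8 drops to a single bond, while C5-C7 and C8-C9 gain double-bond character. The one group that is changed stands on C8: a 2-chlorophenyl ring, attached through one of its carbon atoms, in the 2-chlorophenyl member, and a chlorine atom in the chloro member. C8 carries neither of the departing hydrogens. It stands next to C9, an atom with a breaking bond, and C7 lies between it and C5. The products are dihydrogen and a furan that keeps the changed group on C8.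

Both media are asked on one set of geometries, optimised in the gas phase; a barrier means, for both members, the height above the reactant at its lowest located minimum; the numbers compared are electronic energies at B3LYP-D3(BJ)/def2-SVP; no lower barrier is named where the two lie within 1.0 kcal/mol. The barriers in the gas phase are 50.4 kcal/mol for the 2-chlorophenyl member and 52.6 kcal/mol for the chloro member: the 2-chlorophenyl member has the lower one, by 2.2 kcal/mol. In a conductor-like polarizable continuum model of acetonitrile the calculation gives 50.7 kcal/mol for the 2-chlorophenyl member and 52.9 kcal/mol for the chloro member, a gap of 2.2 kcal/mol with the 2-chlorophenyl member as the lower. The change from the gas phase to the conductor-like model of acetonitrile moves the 2-chlorophenyl member's barrier by +0.3 kcal/mol and the chloro member's by +0.3 kcal/mol; the gap, the chloro member's barrier less the 2-chlorophenyl member's, stays at +2.2 kcal/mol: no move, to the tenth. Across 213 counted pairs of 178 reactions in this class, 0.6 kcal/mol is the median size of a barrier's move and 0.1 kcal/mol that of a gap's; eight of ten gaps move by 0.2 kcal/mol or less; of the 60 pairs whose gap is called in the gas phase, the order is kept in the conductor-like model of acetonitrile by 53, turned round by none and too close to call for 7; this pair is one of those counted. With a further pair of the class in view, take the gap in the gas phase as the estimate of the gap in the conductor-like model of acetonitrile, usually to within 0.2 kcal/mol; a barrier by itself moves by 0.6 kcal/mol in the median, at least twice as far as a gap (0.1 kcal/mol); none of these numbers says how accurate the continuum model is. Here the gap moves by 0.0 kcal/mol and so lies within the 0.2 kcal/mol that eight of ten keep; and the order stands: the lower barrier is the 2-chlorophenyl member's in the gas phase and in the conductor-like model of acetonitrile.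

How often such an estimate holds was counted on some computed cases of the class; for further cases it may hold less often.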